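In `COC[CH2:7][OH:6].C/[N:3]=[CH:8]/c1ccncc1>>COC[CH:7]=[O:6].C[NH:3][CH2:8]c1ccncc1`, bonds to hydrogen have to change at both partners: H7-C7 and O6-H6 break, and H7-C8 and H6-N3 form. Read from the labels, the alcohol `COC[CH2:7][OH:6]` gives up H6 from its oxygen O6 and H7 from its carbon C7, the carbon that also carries the methoxymethyl chain. On the imine `C/[N:3]=[CH:8]/c1ccncc1`, H6 goes to N3, which bears a methyl group, and H7 goes to C8, which bears the pyridine ring. The heavy atoms respond as drawn: C7-O6 rises to a double bond and C8-N3 drops to a single bond. The products on the right are the aldehyde `COCC=O` and the secondary amine `CNCc1ccncc1`. The step drawn here, read from left to right, is an uncatalysed transfer of two hydrogens from an alcohol to an imine.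

The saddle point of this step and the minima on both sides were optimised at B3LYP-D3(BJ)/def2-SVP in gas phase. Two further levels, B3LYP/6-31G(d) and PBE0-D3(BJ)/def2-TZVP, enter as single points on those structures. How far does each single point shift the barrier from the value at the level of the geometry, and how high is the barrier at each level? Unless something else is named, an energy here is an electronic energy at B3LYP-D3(BJ)/def2-SVP in the gas phase and a barrier is counted from the separated molecules.

The shifts come first. For the first single-point level, in electronic energy in the gas phase, the change from B3LYP-D3(BJ)/def2-SVP to B3LYP/6-31G(d)//B3LYP-D3(BJ)/def2-SVP raises the barrier, counted from the separated molecules, by 12.1 kcal/mol. For the second, in electronic energy in the gas phase, the change from B3LYP-D3(BJ)/def2-SVP to PBE0-D3(BJ)/def2-TZVP//B3LYP-D3(BJ)/def2-SVP raises the barrier, counted from the separated molecules, by 3.8 kcal/mol.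

Then the barriers themselves, beginning from the level of the geometry. The calculation assigns the step a 19.0 kcal/mol barrier at B3LYP-D3(BJ)/def2-SVP in the gas phase, in electronic energy, above the separated molecules. The first single point yields a 31.1 kcal/mol barrier at B3LYP/6-31G(d)//B3LYP-D3(BJ)/def2-SVP in the gas phase, in electronic energy, above the separated molecules. The second yields a 22.8 kcal/mol barrier at PBE0-D3(BJ)/def2-TZVP//B3LYP-D3(BJ)/def2-SVP in the gas phase, in electronic energy, above the separated molecules.

What separates the two ends of the step? Taken in the same order, the levels begin with a 1.3 kcal/mol reaction energy at B3LYP-D3(BJ)/def2-SVP in the gas phase, in electronic energy, between the separate, relaxed molecules of the two sides. Next in line stands a 2.5 kcal/mol reaction energy at B3LYP/6-31G(d)//B3LYP-D3(BJ)/def2-SVP in the gas phase, in electronic energy, between the separate, relaxed molecules of the two sides. The last single point assigns the step a 2.1 kcal/mol reaction energy at PBE0-D3(BJ)/def2-TZVP//B3LYP-D3(BJ)/def2-SVP in the gas phase, in electronic energy, between the separate, relaxed molecules of the two sides.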